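`Brc1ccc([C:2]#[N+:4][S-:9])cc1.CS[CH:7]=[CH2:3]`

Which bonds have to be made, and which have to give up order, among C2, N4, S9, C7 and C3 in `Brc1ccc([C:2]#[N+:4][S-:9])cc1.CS[CH:7]=[CH2:3]>>CS[C@@H:7]1[C:2](c2ccc(Br)cc2)=[N:4][S:9][CH2:3]1`?

As drawn, from left to right, this step is a 1,3-dipolar cycloaddition of a nitrile sulfide to an alkene.

Two bonds form, C2-C7 and S9-C3, and none breaks. C7-C3 drops to a single bond. C2-N4, drawn as a triple bond in the nitrile sulfide, is drawn as a double bond in the product.

What is the first molecule? It is a chain of three atoms, C2, N4 and S9, with a triple bond between C2 and N4 and a single bond between N4 and S9. The formal charges are plus on N4 and minus on S9. C2 carries a benzene ring with a bromine para to the point of attachment.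

What is the second molecule? It is methyl vinyl sulfide. Its double bond joins C7 and C3. C7 bears one hydrogen and the methylthio group, attached through its sulfur, and C3 is the methylene end, with two hydrogens.

Which end meets which? The carbon end of the chain, C2, is joined to C7, the carbon with the methylthio group. The sulfur end of the chain, S9, is joined to the methylene end, C3.

What is new in the product? The product is a five-membered ring of three carbons, one nitrogen and one sulfur, and it carries no formal charges. In it C7 is a stereocentre, drawn as one configuration, with hydrogen and the methylthio group beside its two ring bonds. S9 stands between N4 and C3, and C2 keeps its aryl group.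

The geometries come from B3LYP-D3(BJ)/def2-SVP; the barriers, electronic energies in the gas phase, count from the separated molecules.

From M06-2X/def2-TZVP to ωB97M-V/def2-TZVP this step's barrier goes from 12.8 kcal/mol to 10.7 kcal/mol: by -2.1 kcal/mol.

Among the 453 steps of its class computed alike the median move is -1.4 kcal/mol; between -2.0 kcal/mol and -0.9 kcal/mol lie eight of ten: this step lies under the lower end of that span.

The barrier at M06-2X/def2-TZVP with the class's median added came within 0.6 kcal/mol of the barrier at ωB97M-V/def2-TZVP in eight of ten or more of these steps: allow for as much on a next step of the class.

Held against this step: the sum, 11.4 kcal/mol, lies 0.7 kcal/mol from the barrier at ωB97M-V/def2-TZVP, 10.7 kcal/mol: outside the allowance.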